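In `C[N+:2]([C-:1](c1cccc([N+](=O)[O-])c1)[CH:5]=[CH2:9])=[CH2:4]>>C[N:2]1[C:1](c2cccc([N+](=O)[O-])c2)=[CH:5][CH2:9][CH2:4]1`, the nitrogen N2 of the reactant bears a methyl group, is joined to C1 by a single bond and to C4 by a double bond, and carries a formal positive charge. The neighbouring carbon C1 carries the formal negative charge; it holds a phenyl ring with a nitro group meta to the point of attachment, and also the vinyl group made up of C5 and C9. C5 bears one hydrogen, and C4 and C9 are methylene ends with two hydrogens each. As drawn, from left to right, this step is a 1,5-electrocyclisation of a C-vinyl azomethine ylide. The five atoms C4, N2, C1, C5 and C9 form an open chain in the reactant, with C4 and C9 at its two ends. C4-C9 forms and closes this chain into a ring of five atoms, four carbons and N2. N2-C4 drops to a single bond, and C5-C9 drops to a single bond as well. C1-C5 rises to a double bond. In the product, N2 has three single bonds, to the methyl group, C1 and C4, and N2 and C1 both have a formal charge of zero. The nitrophenyl group stands on C1, the ring carbon next to N2, and the methylene groups C4 and C9 are neighbours in the ring. Barriers are told in electronic energy, at B3LYP-D3(BJ)/def2-SVP; no structure was relaxed in a solvent model: each such model acts on the gas-phase geometries as they are; the zero of every barrier is the reactant at its lowest located minimum. For this step a barrier of 11.4 kcal/mol in a conductor-like polarizable continuum model of acetonitrile stands beside one of 10.8 kcal/mol in the SMD (solvation model based on density) continuum model of acetonitrile: the change of model shifts the barrier by -0.6 kcal/mol. With 169 steps of this class counted, the barrier shifts by a median of -0.5 kcal/mol, in eight of ten steps by -0.6 kcal/mol to -0.3 kcal/mol; this step belongs to those counted and lies at the lower edge of that span. With a further step of the class in view, the class's rule gives that step's barrier in the SMD model of acetonitrile as the one in the conductor-like model of acetonitrile less 0.5 kcal/mol, the margin being 0.2 kcal/mol, the farthest that the span runs from its median; that margin is on the change of model alone. Taking this step as the case, 11.4 kcal/mol less 0.5 kcal/mol is 10.9 kcal/mol, while the SMD model of acetonitrile gives 10.8 kcal/mol, and that leaves 0.1 kcal/mol, inside the margin; without the 0.5 kcal/mol of the rule the gap is 0.6 kcal/mol.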